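Exam question: for the cation step `CC[C+]([CH:1]=[CH2:9])[C:7](CC)=[CH2:6]>>CCC1=[C:7](CC)[CH2:6][CH2:9][CH+:1]1`, trace the path from the reactant end to the product end, and state where the transition state lies, how high the barrier is and how far the bond change has come there.

One bond has to be made, C9-C6, and no bond is drawn as broken. Two bonds drawn double on the left are single on the right: C9-C1 drops to a single bond, and C7-C6 drops to a single bond.

The step drawn here, read from left to right, is a 4 pi electrocyclic ring closure of a pentadienyl cation.

The reactant `[CH2:9]=[CH:1][C+](CC)[C:7](=[CH2:6])CC` carries its positive charge on a central carbon that bears one ethyl group and two arms. One arm is the vinyl unit of C1 and C9, with C9 as a methylene end. The other arm is C7, which bears the other ethyl group, and C6, also a methylene end. C9 and C6 are the two methylene ends, and the new bond C9-C6 joins them. The drawn product `CCC1=[C:7](CC)[CH2:6][CH2:9][CH+:1]1` holds a five-membered ring. Its ring atoms, read round from the central carbon, are C7, C6, C9 and C1, and C1 is bonded back to the central carbon. In the drawing the positive charge stands on C1, and a double bond joins C7 to the central carbon, which keeps its ethyl group.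

Two conventions apply from here on. Barriers are counted from the minimum at the reactant end of the path; unless something else is named they are given in electronic energy, in the gas phase, at B3LYP-D3(BJ)/def2-SVP. Bond orders are Wiberg bond orders in the IAO basis.

Take C9-C6 as the bond to read along the path. 26% into the stretch of the path in which the bonds change, the electronic energy at B3LYP-D3(BJ)/def2-SVP in the gas phase stands at 4.5 kcal/mol above the minimum at the reactant end of the path; C9-C6 is 2.44 Å long (bond order 0.24).

Where does the transition state lie? The transition state lies at 37% of the stretch of the path in which the bonds change.

How high is that transition state? The calculation gives a barrier in electronic energy above the minimum at the reactant end of the path at B3LYP-D3(BJ)/def2-SVP in the gas phase that comes to 5.0 kcal/mol. Beside it stands a barrier in electronic energy above the minimum at the reactant end of the path at ωB97M-V/def2-TZVP//B3LYP-D3(BJ)/def2-SVP in the gas phase that comes to 4.6 kcal/mol.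

How far has the bond change come at the transition state? Judged by how far the bond change has come at the transition state, 27% (under 40% early, over 60% late), the transition state is early; the per cent of the stretch says where it lies on the way, which is another measure.

The path runs in one stage.

Where on the stretch does C9-C6 pass the middle of its change? C9-C6 is half changed at 56% of the stretch of the path in which the bonds change.

Read C9-C6 once more. 95% into the stretch of the path in which the bonds change, the electronic energy at B3LYP-D3(BJ)/def2-SVP in the gas phase stands at 19.8 kcal/mol below the minimum at the reactant end of the path; C9-C6 is 1.61 Å long (bond order 0.94).

At 95% of that stretch the path is not yet at its end: the energy there lies 9.1 kcal/mol above the minimum at the product end of the path. For the step as a whole, the calculation arrives at a -28.9 kcal/mol reaction energy in electronic energy between the minima at the two ends of the path at B3LYP-D3(BJ)/def2-SVP in the gas phase.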